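`C1CO[B:7]([CH2:9][CH:2]=[CH2:4])O1.FC(F)[CH:5]=[O:6]`

C4-C5 forms, B7-O6 forms and C9-B7 breaks. The labels stand on this drawing: `C1CO[B:7]([CH2:9][CH:2]=[CH2:4])O1.FC(F)[CH:5]=[O:6]>>FC(F)[C@@H:5]([CH2:4][CH:2]=[CH2:9])[O:6][B:7]1OCCO1`. As drawn, from left to right, this step is an allylboration of an aldehyde.

Left side, two molecules. `C1CO[B:7]([CH2:9][CH:2]=[CH2:4])O1` is the allylboronate ester of ethylene glycol: B7 carries the allyl chain through C9 and two oxygens of a five-membered ring. In that chain C9 is the methylene on boron, C2 the inner alkene carbon and C4 the terminal methylene of the double bond. `FC(F)[CH:5]=[O:6]` is difluoroacetaldehyde, with C5 doubly bonded to O6; C5 also carries a hydrogen and the difluoromethyl group. Right side, one molecule: `FC(F)[C@@H:5]([CH2:4][CH:2]=[CH2:9])[O:6][B:7]1OCCO1`, the borate ester of a homoallylic alcohol.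

The aldehyde carbon is now joined to the C4 end of the allyl chain. Boron has three oxygens on the product side and no carbon. Inside the chain, C4-C2 drops to a single bond and C2-C9 rises to a double bond, and C9 is now the terminal methylene. O6-C5 drops to a single bond. C5 is drawn as a stereocentre on the product side, with one defined configuration.

Both reaction energies are differences between the separate, relaxed molecules of the two sides, product side less reactant side; throughout this class two molecules become one; energies, geometries and harmonic frequencies alike come from B3LYP-D3(BJ)/def2-SVP, gas phase. This step's reaction energy is -51.7 kcal/mol in electronic energy and -47.6 kcal/mol with zero-point energy: a correction of +4.1 kcal/mol. The correction is a change in zero-point energy, the energy that every vibration keeps even at absolute zero: two molecules end as one, so free motion has turned into further vibrations, and the product side holds more zero-point energy. For the 22,029 computed steps of whatever class in which two molecules become one, the largest with 28 non-hydrogen atoms, around a median of +4.5 kcal/mol, four in five of the corrections lie from +3.4 kcal/mol to +5.6 kcal/mol; so a step of no known class is estimated by its electronic reaction energy plus 4.5 kcal/mol, with 1.1 kcal/mol as the margin. That count is mostly of cycloadditions, though, and a whole class of any kind can lie outside its margin. In this one class 98 steps are counted: median correction +4.0 kcal/mol, four fifths of them between +3.3 kcal/mol and +4.6 kcal/mol; this step's own correction lies inside that range. The class's rule gives a further step's reaction energy with zero-point energy as its electronic reaction energy plus 4.0 kcal/mol, give or take 0.7 kcal/mol, as far as that range reaches from the median; a margin here is on the correction alone, not on the reaction energy's own accuracy. On this step the coarser rule gives -47.2 kcal/mol against -47.6 kcal/mol computed: 0.4 kcal/mol apart, inside the coarser rule's margin of 1.1 kcal/mol. The class's rule, worked likewise: -51.7 kcal/mol plus 4.0 kcal/mol gives -47.7 kcal/mol, 0.1 kcal/mol from the computed -47.6 kcal/mol, inside the class's margin of 0.7 kcal/mol; the nearer estimate is the class's.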